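Let us start at the reactant end, where you have two separate molecules and every bond is still as drawn. One is `[CH:5]#[N+:8][NH-:2]`, a chain of three heavy atoms: C5 at one end, N8 with a formal positive charge in the middle, N2 with a formal negative charge at the other end. Its partner is `CC(=O)N(C)[CH:6]=[CH2:7]`, an alkene whose carbon C6 carries the amide nitrogen, while C7 is the unsubstituted methylene end.

Now look at the product, `CC(=O)N(C)[C@H:6]1[NH:2][N:8]=[CH:5][CH2:7]1`. What has to happen to get there? C5-C7 forms, and N2-C6 forms. These two new bonds join the ends of the three-atom chain to the two alkene carbons, so a ring closes. Count the ring in the drawn product and you find five members. In the drawing, C7-C6 drops to a single bond, and the triple bond C5-N8 becomes a double bond.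

That leaves you with three questions. Where on the path does the transition state lie? How high is it? And do the two new bonds close in step, or does one of them run in front of the other?

Two conventions are needed for what comes. For the energies, energies are given in electronic energy at B3LYP-D3(BJ)/def2-SVP in the gas phase, unless something else is named, and a barrier is counted from the complex of the two partners. For the bonds, by bond order is meant the Wiberg bond order in the IAO basis.

Now walk along the path with me. Where does the top come? In the calculation, the transition state comes at 24% of the stretch of the path in which the bonds change. How high is that top? The computed path has a barrier of 8.9 kcal/mol in electronic energy above the complex of the two partners at B3LYP-D3(BJ)/def2-SVP in the gas phase. Single-point energies on the same geometries give a barrier of 12.3 kcal/mol in electronic energy above the complex of the two partners at ωB97M-V/def2-TZVP//B3LYP-D3(BJ)/def2-SVP in the gas phase.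

Stop right beside the top and look at the two gaps that must close, the one between the carbons and the one between nitrogen and carbon. There, 25% into the stretch of the path in which the bonds change, the electronic energy at B3LYP-D3(BJ)/def2-SVP in the gas phase stands at 8.9 kcal/mol above the complex of the two partners; C5-C7 is 2.13 Å long (bond order 0.35), N2-C6 is 2.72 Å long (0.14).

You have both pairs of values in front of you, so set them side by side yourself. What about the sequence over the whole journey? As for that, along the path N2-C6 lags behind C5-C7.

What is left to look at? Go on toward the product end and keep your eye on the same two distances, and on the energy that goes with them. At that end of the stretch, 97% into the stretch of the path in which the bonds change, the electronic energy at B3LYP-D3(BJ)/def2-SVP in the gas phase stands at 39.0 kcal/mol below the complex of the two partners; C5-C7 is 1.52 Å long (bond order 1.00), N2-C6 is 1.70 Å long (0.85).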